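`C[C@@]1(CO)C[C@:8]2(C)[N:9]=[CH:6][C@H:3]1[N:2]=[N:1]2>>C[C@@]1(CO)C[C:8](C)=[N:9][CH:6]=[CH:3]1.[N:2]#[N:1]`

`COC(=O)[C@:8]12C[C@](C)(CO)[C@H:3]([CH:6]=[N:9]1)[N:2]=[N:1]2>>COC(=O)[C:8]1=[N:9][CH:6]=[CH:3][C@@](C)(CO)C1.[N:2]#[N:1]`

The pair shown is made of two reactions of a single class: each time, from left to right as drawn, a retro-Diels-Alder loss of dinitrogen from the bridged adduct of an azine and an alkene or allene.

The single change between the two structures is the group on C8: a methyl group in the methyl member, a methoxycarbonyl group in the methoxycarbonyl member. The left-hand side of each reaction is one bridged bicyclic molecule with C8 and C3 as its bridgeheads. Three bridges of two atoms each join these bridgeheads: N1 with N2; N9 with C6; and a methylene carbon on C8 with a quaternary carbon on C3, the latter bearing a methyl and a hydroxymethyl group. The right-hand side is two separate molecules. One is dinitrogen, made of N1 and N2. The other is a single ring of six atoms, one of them nitrogen.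

The bonds C8-N1 and N2-C3 of the left-hand side are gone on the right-hand side. N1-N2 is a double bond on the left and a triple bond on the right. C8-N9 and C3-C6 are single bonds on the left and double bonds on the right. C6-N9 is a double bond on the left and a single bond on the right.

The varied group is bonded directly to C8 on both sides, so it sits on an atom whose bonds change. On the left-hand side, that atom is the bridgehead bonded to N1 and N9. On the right-hand side, it is the carbon end of the C8-N9 double bond.

In the solvent model no structure is relaxed again: reactants and products stand as optimised in the gas phase; what is compared throughout is the electronic reaction energy at B3LYP-D3(BJ)/def2-SVP; a difference of 1.0 kcal/mol or less is too close to call; above that, the lower reaction energy is the more negative or less positive one; either member's reaction energy is a difference between the separate, relaxed molecules of the two sides: right-hand side less left-hand side. The reaction energies in the gas phase are -34.4 kcal/mol (the methyl member) and -35.3 kcal/mol (the methoxycarbonyl member); with a difference of 0.9 kcal/mol no lower member is named. Taken in a conductor-like polarizable continuum model of toluene, the reaction energy is -32.4 kcal/mol in the methyl member's case and -33.7 kcal/mol in the methoxycarbonyl member's; the difference comes to 1.3 kcal/mol, and the lower value belongs to the methoxycarbonyl member. Subtracting the methyl member's reaction energy from the methoxycarbonyl member's gives the energy of a formal exchange: the methoxycarbonyl member's reaction forwards, the methyl member's backwards. On going from the gas phase to the conductor-like model of toluene the reaction energy of the methyl member shifts by +2.0 kcal/mol, the one of the methoxycarbonyl member by +1.6 kcal/mol; the difference was -0.9 kcal/mol and becomes -1.3 kcal/mol: a change of 0.4 kcal/mol. Within the class (416 counted pairs from 385 reactions), signs aside, the median is 1.3 kcal/mol for a reaction energy's shift and 0.2 kcal/mol for a difference's change, and 0.4 kcal/mol bounds the change in eight pairs out of ten; of 191 pairs with a lower member in the gas phase, that member is still the lower in the conductor-like model of toluene in 179, the other one in none, and the call is too close in 12; this pair was itself counted for the class. For one more pair from the class, take the difference in the conductor-like model of toluene to be its value in the gas phase: within 0.4 kcal/mol of that value eight times out of ten; of the 191 ranked pairs the ranking survives in 179; one reaction energy alone shifts by 1.3 kcal/mol in the median, at least double the 0.2 kcal/mol of a difference; the 0.4 kcal/mol reflects how the differences scatter, not how accurate the continuum model is. This pair's own difference changes by 0.4 kcal/mol between the two settings, within the rule's 0.4 kcal/mol; and a ranking is possible in the conductor-like model of toluene (the methoxycarbonyl member lower) but not in the gas phase.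

How often such an estimate holds was counted on some computed cases of the class; for further cases it may hold less often.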